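In `C=C/[CH:1]=[N+:9](/C)[O-:5].CC[C:8](C)=[CH2:3]>>C=C[C@H:1]1[N:9](C)[O:5][C@@:8](C)(CC)[CH2:3]1`, C1 bears a vinyl group and one hydrogen and is double-bonded to N9. That nitrogen carries a positive formal charge, a methyl group and O5, which has a negative formal charge. On the other partner, C3 is a bare methylene end, while C8 carries a methyl and an ethyl group.

As drawn, from left to right, this step is a 1,3-dipolar cycloaddition of a nitrone to an alkene.

Which bonds must change? C1-C3 forms and O5-C8 forms. C1-N9 drops to a single bond, and C3-C8 drops to a single bond. A ring of five atoms closes in the product.

What would one expect before any energy is known? The forecaster reasoned that conjugation with the vinyl group should stabilize the dipole and lift the barrier a little. It expected a small further penalty for building a quaternary carbon next to oxygen. The forecaster reasoned that trading two pi bonds for two sigma bonds should be strongly favorable, and that the loss of dipolar character should add to this. It expected the lost vinyl conjugation, the weak nitrogen-oxygen bond and the new quaternary center to give part of that back.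

The setting, unless another is named: electronic energy, ωB97M-V/def2-TZVP//B3LYP-D3(BJ)/def2-SVP, the gas phase, with a barrier measured from the separated molecules.

How high is the climb? The calculation gives a barrier of 16.0 kcal/mol in electronic energy above the separated molecules at ωB97M-V/def2-TZVP//B3LYP-D3(BJ)/def2-SVP in the gas phase. The blind forecast of 16.0 kcal/mol for the barrier in electronic energy above the separated molecules at ωB97M-V/def2-TZVP//B3LYP-D3(BJ)/def2-SVP in the gas phase is exactly the calculated value and counts as a hit.

From where is that climb counted? The same saddle point has a second zero, the minimum at the reactant end of the path, and from there it stands at a barrier of 21.8 kcal/mol in electronic energy above the complex of the two partners at ωB97M-V/def2-TZVP//B3LYP-D3(BJ)/def2-SVP in the gas phase.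

The level of theory comes next. One set of structures, the saddle point and the minima on both sides as optimised at B3LYP-D3(BJ)/def2-SVP, gives a barrier in electronic energy above the separated molecules in the gas phase of 11.7 kcal/mol at B3LYP-D3(BJ)/def2-SVP, 15.1 kcal/mol at M06-2X/6-311+G(d,p), 15.6 kcal/mol at PBE0-D3(BJ)/def2-TZVP, 16.3 kcal/mol at ωB97X-D/6-311+G(d,p) and 16.0 kcal/mol at ωB97M-V/def2-TZVP. Taken one at a time, with B3LYP-D3(BJ)/def2-SVP as the reference, M06-2X/6-311+G(d,p)//B3LYP-D3(BJ)/def2-SVP gives a barrier, counted from the separated molecules, that is 3.4 kcal/mol higher, in electronic energy in the gas phase. Likewise, with B3LYP-D3(BJ)/def2-SVP as the reference, PBE0-D3(BJ)/def2-TZVP//B3LYP-D3(BJ)/def2-SVP gives a barrier, counted from the separated molecules, that is 3.9 kcal/mol higher, in electronic energy in the gas phase. Then, with B3LYP-D3(BJ)/def2-SVP as the reference, ωB97X-D/6-311+G(d,p)//B3LYP-D3(BJ)/def2-SVP gives a barrier, counted from the separated molecules, that is 4.6 kcal/mol higher, in electronic energy in the gas phase.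

Where does the step lead? The path ends with a reaction energy of -23.0 kcal/mol in electronic energy between the minima at the two ends of the path at ωB97M-V/def2-TZVP//B3LYP-D3(BJ)/def2-SVP in the gas phase. The same path shows a reaction energy of -14.1 kcal/mol in electronic energy between the minima at the two ends of the path at B3LYP-D3(BJ)/def2-SVP in the gas phase. The two sides have a reaction energy of -32.8 kcal/mol in electronic energy between the separate, relaxed molecules of the two sides at ωB97M-V/def2-TZVP//B3LYP-D3(BJ)/def2-SVP in the gas phase. The blind forecast of -28.0 kcal/mol for the reaction energy in electronic energy between the separate, relaxed molecules of the two sides at ωB97M-V/def2-TZVP//B3LYP-D3(BJ)/def2-SVP in the gas phase lies 4.8 kcal/mol over the calculated value.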